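In `C[C:7]([O:5][C@@H:9](c1ccccc1)[CH:1]=[CH2:3])=[CH2:6]` the oxygen O5 links two carbon fragments. On one side stands C7, which carries a methyl group and a double bond to the methylene end C6. On the other side stands C9, which carries a phenyl ring and the vinyl group made of C1 and C3. From C6 through C7, O5, C9 and C1 to C3 runs a chain of six atoms with a double bond at each end.

What must change to reach `C[C:7](=[O:5])[CH2:6][CH2:3]/[CH:1]=[CH:9]\c1ccccc1`? C6-C3 forms and O5-C9 breaks. C7-O5 rises to a double bond, the carbonyl group of the ketone, and C9-C1 rises to a double bond next to the phenyl ring. C6-C7 drops to a single bond, and C1-C3 drops to a single bond.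

What shape do the reacting atoms take at the saddle point? There they form a ring of six atoms, and its shape is a boat. This saddle point and the minima on both sides were optimised at B3LYP-D3(BJ)/def2-SVP in the gas phase; the other levels are single points on those structures.

How high is the barrier, and how does the number differ from level to level? One convention comes ahead of the energies: what follows is electronic energy at B3LYP-D3(BJ)/def2-SVP in the gas phase wherever nothing else is named, with each barrier counted from the reactant at its lowest located minimum.

What does a change of basis set alone do to the number? In the calculation, set against B3LYP-D3(BJ)/def2-SVP, B3LYP-D3(BJ)/6-31G(d)//B3LYP-D3(BJ)/def2-SVP lowers the barrier, counted from the reactant at its lowest located minimum, by 1.9 kcal/mol, both in electronic energy in the gas phase.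

And what does the third level do, where both parts of the name differ? Here, set against B3LYP-D3(BJ)/def2-SVP, M06-2X/6-311+G(d,p)//B3LYP-D3(BJ)/def2-SVP raises the barrier, counted from the reactant at its lowest located minimum, by 7.1 kcal/mol, both in electronic energy in the gas phase.

Which barriers stand behind these shifts? For this boat-shaped saddle point, with the saddle point and the minima on both sides kept as optimised at B3LYP-D3(BJ)/def2-SVP, the barrier in electronic energy above the reactant at its lowest located minimum in the gas phase comes to 28.2 kcal/mol at B3LYP-D3(BJ)/def2-SVP, 26.3 kcal/mol at B3LYP-D3(BJ)/6-31G(d) and 35.3 kcal/mol at M06-2X/6-311+G(d,p).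

How does the ketone lie relative to the ether? The geometry's own level yields a reaction energy of -21.8 kcal/mol in electronic energy between the separate, relaxed molecules of the two sides at B3LYP-D3(BJ)/def2-SVP in the gas phase. The single points with the second basis set lead to a reaction energy of -22.5 kcal/mol in electronic energy between the separate, relaxed molecules of the two sides at B3LYP-D3(BJ)/6-31G(d)//B3LYP-D3(BJ)/def2-SVP in the gas phase. The third level comes out with a reaction energy of -19.5 kcal/mol in electronic energy between the separate, relaxed molecules of the two sides at M06-2X/6-311+G(d,p)//B3LYP-D3(BJ)/def2-SVP in the gas phase.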